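`Clc1ccc([C@H:4]2[CH:2]=[CH:5][O:1]2)cc1`

A para-chlorophenyl group and one hydrogen sit on the ring carbon C4 in this drawing: `Clc1ccc([C@H:4]2[CH:2]=[CH:5][O:1]2)cc1>>Clc1ccc(/[CH:4]=[CH:2]\[CH:5]=[O:1])cc1`. The step drawn here, read from left to right, is a four-electron ring opening of a 2H-oxete. The reactant is a four-membered ring of O1, C4, C2 and C5 with one aryl group on it. C4 is the one saturated carbon of that ring, and it is a stereocentre, drawn with a defined configuration: it carries the aryl group, one hydrogen, O1 and C2. C2 and C5 are joined by the double bond of the ring, and each of them bears one hydrogen and no other substituent. O1 links C5 to C4, so the ring oxygen is bonded to one alkene carbon and to the benzylic carbon. The chlorine stands on the benzene ring, para to C4, and it is bonded to none of the reacting atoms. Nothing is added and nothing leaves: one molecule stands on each side of the arrow, and the two are isomers.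

Four bonds change. O1-C4 breaks, and the ring opens. O1-C5 rises to a double bond. C2-C4 rises to a double bond. C5-C2 drops to a single bond. These three join atoms that are already neighbours in the ring, so their order changes and no new connection appears. The product `[O:1]=[CH:5]/[CH:2]=[CH:4]\c1ccc(Cl)cc1` is an open chain: C5 is now an aldehyde carbon, and C4 is an alkene carbon with the aryl group on it, no longer a stereocentre. The aryl group and the aldehyde group are drawn cis across the new carbon-carbon double bond.

Counted from the reactant at its lowest located minimum; in this class one molecule passes through the saddle point; all at B3LYP-D3(BJ)/def2-SVP in the gas phase, the geometries and harmonic frequencies too. Zero-point energy is what a molecule's vibrations keep at absolute zero; a barrier takes in its change from starting point to saddle point. The barrier goes from 23.6 kcal/mol in electronic energy to 21.9 kcal/mol with zero-point energy: by -1.7 kcal/mol. Four in five of 212 counted reactions of the class show a correction from -2.0 kcal/mol to -1.3 kcal/mol, median -1.8 kcal/mol. A margin of 0.5 kcal/mol around the electronic barrier less 1.8 kcal/mol took in at least four in five of these reactions: keep it for a further reaction. Here: 23.6 kcal/mol less 1.8 kcal/mol leaves 21.8 kcal/mol, against 21.9 kcal/mol computed: 0.1 kcal/mol apart, inside the margin.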